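Notes to self, one step to keep straight: `N#CC[N:8]=[N+:6]=[N-:5].CC(C)(C)O[C:3](C)=[CH2:2]>>CC(C)(C)O[C@@:3]1(C)[N:5]=[N:6][N:8](CC#N)[CH2:2]1`.

Bonds to make: N8-C2 and N5-C3. Bonds that lose order as drawn: N8-N6 drops to a single bond, and C2-C3 drops to a single bond. Every pair of atoms bonded in the reactants stays bonded in the product, so the list of things actually cut is empty. As drawn, from left to right, this step is a 1,3-dipolar cycloaddition of an azide to an alkene.

Reading the partners: N8 carries the cyanomethyl group, N6 is the central nitrogen with the formal plus charge, and N5 is the terminal nitrogen with the formal minus charge. On the alkene, C2 is the methylene end, and C3 carries a methyl group and the oxygen of the tert-butoxy group. N8 goes to the methylene end and N5 goes to C3, so the product holds a five-membered ring of C3, N5, N6, N8 and C2, with the formal charges gone. The cyano group and the tert-butoxy group come through untouched.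

The saddle point and the minima on both sides were optimised at B3LYP-D3(BJ)/def2-SVP, in gas phase, and every other level here is a single point on those geometries. At the saddle point the reacting atoms form a ring of five atoms. How high is that saddle point, and how far does the number differ from level to level? Which sign does each shift carry?

What follows is electronic energy at B3LYP-D3(BJ)/def2-SVP in the gas phase, with each barrier counted from the separated molecules, wherever nothing else is named.

Take the level with the same functional and another basis set. With B3LYP-D3(BJ)/def2-SVP as the reference, B3LYP-D3(BJ)/6-31G(d)//B3LYP-D3(BJ)/def2-SVP gives a barrier, counted from the separated molecules, that is 1.7 kcal/mol lower, in electronic energy in the gas phase.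

Now the level that differs in both functional and basis set. With B3LYP-D3(BJ)/def2-SVP as the reference, M06-2X/def2-TZVP//B3LYP-D3(BJ)/def2-SVP gives a barrier, counted from the separated molecules, that is 10.3 kcal/mol higher, in electronic energy in the gas phase.

Then the barriers themselves, reference level at the head of the line: on the geometries optimised at B3LYP-D3(BJ)/def2-SVP, the saddle point's and those of the minima on both sides, the barrier in electronic energy above the separated molecules in the gas phase comes to 16.6 kcal/mol at B3LYP-D3(BJ)/def2-SVP, 14.9 kcal/mol at B3LYP-D3(BJ)/6-31G(d) and 26.9 kcal/mol at M06-2X/def2-TZVP.

Now the product side, in the same order of levels. The reference level assigns the step a reaction energy of -29.3 kcal/mol at B3LYP-D3(BJ)/def2-SVP in the gas phase, in electronic energy, between the separate, relaxed molecules of the two sides. The second entry is a reaction energy of -31.0 kcal/mol at B3LYP-D3(BJ)/6-31G(d)//B3LYP-D3(BJ)/def2-SVP in the gas phase, in electronic energy, between the separate, relaxed molecules of the two sides. The third entry is a reaction energy of -28.3 kcal/mol at M06-2X/def2-TZVP//B3LYP-D3(BJ)/def2-SVP in the gas phase, in electronic energy, between the separate, relaxed molecules of the two sides.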